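At the reactant end of the path, before any bond has started to change, two separate molecules stand as drawn: `C/[N:6]=[N+:7](\C)[N-:8]C1CC1.C[C:9]#[CH:1]>>C[N:6]1[N:7](C)[N:8](C2CC2)[C:9](C)=[CH:1]1`. As drawn, from left to right, this step is a 1,3-dipolar cycloaddition of an azimine to an alkyne. The azimine is a chain of three nitrogen atoms, N6, N7 and N8. N6 is doubly bonded to N7 and carries a methyl group. N7, the middle atom of the chain, carries a second methyl group and the formal positive charge. N8 is singly bonded to N7, carries the formal negative charge and bears a cyclopropyl group, a three-membered carbon ring joined to N8 through one of its carbons. The alkyne is propyne, with a triple bond between C1 and C9. C1 is the terminal carbon and carries one hydrogen, and C9 carries a methyl group.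

Two bonds form in this step. N6-C1 is a new bond, and it joins the methyl-bearing end of the nitrogen chain to the hydrogen-bearing carbon of the alkyne. N8-C9 is the other new bond, and it joins the cyclopropyl-bearing end of the chain to the methyl-bearing carbon of the alkyne. No bond breaks as drawn. N6-N7 drops to a single bond, and C1-C9 drops to a double bond. N6, N7, N8, C9 and C1 are the reacting atoms, and at the saddle point they form a ring of five atoms. Between them, these atoms bear three methyl groups, one cyclopropyl group and one hydrogen.

The product holds a five-membered ring of three adjacent nitrogen atoms and two carbon atoms, and its drawn structure carries no formal charge. On that ring, N6 and N7 each keep their methyl group, N8 keeps the cyclopropyl group, C9 keeps its methyl group and C1 keeps its hydrogen. The cyclopropyl group on N8 thus stands on the ring atom between the methyl-bearing atoms N7 and C9.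

Counted from the complex of the two partners, the energies are electronic, at B3LYP-D3(BJ)/def2-SVP in the gas phase; how far a bond has come is measured by the share made of its change in Wiberg bond order from end to end of the path. 19.9 kcal/mol up to the saddle point, -41.3 kcal/mol from end to end of the path. The saddle point has N6-C1 at 2.06 Å (bond order 0.39) and N8-C9 at 2.25 Å (bond order 0.30). 33%: so far, on the mean, the two forming bonds have come at the saddle point; over 298 steps of the class, computed alike, the median is 30%, and the middle eight tenths run from 28% to 32%: this step lies at the upper edge of that span, within a point of its end. Of these steps the half with a reaction energy of -50.3 kcal/mol or under has its saddle points at a median of 29%, the other half at 31%: in this class the bonds have come less far at the saddle points of the more downhill steps; this step is of the less downhill half. The 116 classes computed alike, cut in three by their median reaction energies: in the most downhill third (-107.7 kcal/mol to -31.9 kcal/mol) the classes' saddle points lie at a median of 27%, in the middle third at 40%, in the third at the uphill end (-6.0 kcal/mol to +37.8 kcal/mol) at 51%; this step's class, at -50.3 kcal/mol, is of the first third; for related steps textbooks know this direction, the more downhill the earlier the saddle point, as the Hammond postulate. Within 2 points of the median of this step's class: there lie eight of ten or more of its steps, and so much a next step of the class has to allow for; less far the more downhill that next step is.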